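Which bonds have to be made and which broken, named by atom label, to turn the two molecules on the left of `C[C:5](C#N)=[N+:3]=[N-:1].C1CC[C:8](=[S:9])C1>>C[C@@:5]1(C#N)[N:3]=[N:1][C:8]2(CCCC2)[S:9]1` into the molecule on the right?

The step drawn here, read from left to right, is a 1,3-dipolar cycloaddition of a diazo compound to a thiocarbonyl group.

C5-S9 and N1-C8 have to be made: these two bonds form, and neither exists on the left. C5-N3 drops to a single bond and S9-C8 drops to a single bond; each is a double bond on the left, and no pair of bonded atoms is parted outright. The diazo compound has C5 doubly bonded to N3 and N3 doubly bonded to N1, with a formal positive charge on N3 and a formal negative charge on N1. C5 also carries a methyl group and a cyano group. The thiocarbonyl compound is cyclopentanethione: C8 is a member of a five-membered carbocycle, its two neighbours in that ring are methylene carbons, and S9 is bound to it alone. On the right stands one neutral molecule with a new five-membered ring, running C5, N3, N1, C8, S9 and back to C5, in which N3 and N1 carry no formal charge. C8 is a spiro atom shared by this ring and the carbocycle. C5 is a stereocentre, drawn in one configuration.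

Each reaction energy is taken between the separate, relaxed molecules of the two sides; the comparison is of electronic energies in the gas phase; one set of geometries, optimised at B3LYP-D3(BJ)/def2-SVP, serves both levels. At B3LYP-D3(BJ)/def2-SVP this step's reaction energy is -25.0 kcal/mol; at ωB97M-V/def2-TZVP it is -31.6 kcal/mol, a shift of -6.6 kcal/mol. Over 71 counted steps of this class, the shift has a median of -5.2 kcal/mol, eight of ten from -6.2 kcal/mol to -4.2 kcal/mol; among those counted, this step lies under that span. As to a further step of the class, take 5.2 kcal/mol off its reaction energy at B3LYP-D3(BJ)/def2-SVP to estimate the one at ωB97M-V/def2-TZVP, allowing 1.0 kcal/mol (how far that span reaches from its median); such a margin covers the move from one level to the other and says nothing of the error left at the second. Applied to this step, the rule turns -25.0 kcal/mol into -30.2 kcal/mol (less 5.2 kcal/mol); the value computed at ωB97M-V/def2-TZVP is -31.6 kcal/mol; the two values lie 1.4 kcal/mol apart, outside the margin.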